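The bonds of this step change within a ring of four reacting atoms at the saddle point, and the atoms involved are read directly off the reaction `O[C:6]1=[N:5][N:9]=[CH:8]C1>>O[C:6]12C[CH:8]1[N:9]=[N:5]2`. The reactant `O[C:6]1=[N:5][N:9]=[CH:8]C1` is a five-membered ring in which C6 carries the hydroxyl group and is doubly bonded to N5, N5 is singly bonded to N9, N9 is doubly bonded to C8, and an unlabelled methylene carbon links C8 back to C6. In the product `O[C:6]12C[CH:8]1[N:9]=[N:5]2` the bond C6-C8 forms across that methylene carbon. The remaining bonds shift accordingly: C6-N5 drops to a single bond, C8-N9 drops to a single bond, and N5-N9 rises to a double bond. The product is a bicycle in which a ring of three carbon atoms and a ring of four atoms share the new bond.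

All stationary points of the path, the saddle point and the minima on both sides of it, were optimised at B3LYP-D3(BJ)/def2-SVP, and every other level discussed below is a single point on those structures. Two questions are open for a case of this kind. How high is the barrier for closing the bicycle, and what does the product cost against the reactant? And by how much does each number move when the level is exchanged while the structures stay as they are?

A convention is needed for the energies: the level is B3LYP-D3(BJ)/def2-SVP in the gas phase and the energies are given in electronic energy, unless something else is named; a barrier is counted from the minimum at the reactant end of the path. The optimised path has a barrier of 81.8 kcal/mol in electronic energy above the minimum at the reactant end of the path at B3LYP-D3(BJ)/def2-SVP in the gas phase. For the product end the calculation finds a reaction energy of 63.8 kcal/mol in electronic energy between the minima at the two ends of the path at B3LYP-D3(BJ)/def2-SVP in the gas phase.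

The closest relative of the geometry's own level is the one that leaves out the dispersion term. Here the climb comes out as a barrier of 81.4 kcal/mol in electronic energy above the minimum at the reactant end of the path at B3LYP/def2-SVP//B3LYP-D3(BJ)/def2-SVP in the gas phase, and at B3LYP-D3(BJ)/def2-SVP, in electronic energy, the D3(BJ) dispersion term moves the barrier, counted from the minimum at the reactant end of the path, by 0.3 kcal/mol, which counts as about the same. The product end of the path stands at a reaction energy of 63.4 kcal/mol in electronic energy between the minima at the two ends of the path at B3LYP/def2-SVP//B3LYP-D3(BJ)/def2-SVP in the gas phase.

Next in the series come the two single-point levels that differ from the first pair in both respects of their names. One of them yields a barrier of 80.7 kcal/mol in electronic energy above the minimum at the reactant end of the path at M06-2X/def2-TZVP//B3LYP-D3(BJ)/def2-SVP in the gas phase, accompanied by a reaction energy of 59.6 kcal/mol in electronic energy between the minima at the two ends of the path at M06-2X/def2-TZVP//B3LYP-D3(BJ)/def2-SVP in the gas phase. The other returns a barrier of 80.4 kcal/mol in electronic energy above the minimum at the reactant end of the path at ωB97M-V/def2-TZVP//B3LYP-D3(BJ)/def2-SVP in the gas phase, beside a reaction energy of 59.8 kcal/mol in electronic energy between the minima at the two ends of the path at ωB97M-V/def2-TZVP//B3LYP-D3(BJ)/def2-SVP in the gas phase. What this case shows concerns these four levels and this one saddle point only. As for the shift against the level of the geometry, going from B3LYP-D3(BJ)/def2-SVP to ωB97M-V/def2-TZVP//B3LYP-D3(BJ)/def2-SVP, in electronic energy in the gas phase, lowers the barrier, counted from the minimum at the reactant end of the path, by 1.4 kcal/mol.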